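Let us start with what is on the board. On the left we have `CN(C)C(=O)[CH:9]=[N+:5]=[N-:7]`: C9 carries a hydrogen and the dimethylamide group, and it is joined to N5, which is joined to the terminal N7. As drawn, N5 bears the formal positive charge and N7 the formal negative charge. Beside it we put `CC[C:6]#[CH:1]`, where the triple bond runs between C1 and C6. C1 carries a hydrogen and C6 carries the ethyl group.

Now we ask how these two can meet. The ends of the diazo unit are C9 and N7, the ends of the triple bond are C1 and C6, and we can pair them in two ways. One way goes by the name substituted carbon at nitrogen, and we draw it out: `CN(C)C(=O)[CH:9]=[N+:5]=[N-:7].CC[C:6]#[CH:1]>>CC[C:6]1=[CH:1][C@H:9](C(=O)N(C)C)[N:5]=[N:7]1`. Here C9-C1 forms and N7-C6 forms, so the ethyl-bearing C6 ends up on N7. The product is `CC[C:6]1=[CH:1][C@H:9](C(=O)N(C)C)[N:5]=[N:7]1`, a ring of five atoms: C6, C1, C9, N5 and N7. The other way goes by the name substituted carbon at carbon: `CN(C)C(=O)[CH:9]=[N+:5]=[N-:7].CC[C:6]#[CH:1]>>CC[C:6]1=[CH:1][N:7]=[N:5][C@@H:9]1C(=O)N(C)C`. Now C9-C6 forms and N7-C1 forms, and the ethyl-bearing C6 ends up bonded to C9. Its product is `CC[C:6]1=[CH:1][N:7]=[N:5][C@@H:9]1C(=O)N(C)C`, again a ring of five atoms, with the dimethylamide group and the ethyl group on neighbouring ring atoms. In both drawings C9-N5 drops to a single bond, and the triple bond between C1 and C6 ends up as a double bond.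

What would a forecaster expect from the structures alone? The forecaster mistakenly reasoned that the dimethylamide group would make C9 the electrophilic end of the diazo unit, when that carbon in fact remains the nucleophilic end. It reasoned that the ethyl group would push electron density toward C1. The forecaster thought that C1 would also be the end with the larger frontier orbital coefficient, and that it would be the less encumbered end. The forecaster argued that the substituted carbon at carbon path would put the two groups on adjacent ring atoms, and that this would bring eclipsing in the transition state along with, on that mistaken view of C9, a poor pairing of polarities. The forecaster expected that the substituted carbon at nitrogen path would have the lower barrier.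

Energies are given in electronic energy at ωB97M-V/def2-TZVP//B3LYP-D3(BJ)/def2-SVP in the gas phase and a barrier is counted from the separated molecules, unless something else is named. On the two barriers: the blind forecast that the substituted carbon at nitrogen path would have the lower barrier does not hold: the barrier in electronic energy above the separated molecules at ωB97M-V/def2-TZVP//B3LYP-D3(BJ)/def2-SVP in the gas phase on the substituted carbon at carbon path, 21.1 kcal/mol, and that on the substituted carbon at nitrogen path, 21.0 kcal/mol, are about the same.

Let us look inside those two transition states. In each of them the reacting atoms form a ring of five atoms, and each is s-trans at the carbonyl group on C9. For the bonds we need one convention: bond orders are Wiberg bond orders in the IAO basis and charges are IAO charges, at B3LYP-D3(BJ)/def2-SVP. Now, how far have the new bonds come? Take the pairing that joins C9 to C1: C9-C1 stands at 31% of its change in bond order at the transition state of the substituted carbon at nitrogen path, and N7-C6 stands at 23% of its change in bond order. Then the pairing that joins C9 to C6: C9-C6 stands at 30% of its change in bond order at the transition state of the substituted carbon at carbon path, and N7-C1 stands at 25% of its change in bond order. The transition state is early in both paths.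

Where does that leave the fork? In the calculation, the barrier in electronic energy above the separated molecules at ωB97M-V/def2-TZVP//B3LYP-D3(BJ)/def2-SVP in the gas phase of the substituted carbon at nitrogen path and that of the substituted carbon at carbon path lie 0.1 kcal/mol apart, which counts as about the same. The substituted carbon at nitrogen path and the substituted carbon at carbon path lie too close to name a winner.

What can we read off the charges at the saddle points? The two paths are about the same in the charge on C9 and the charge on N7, all at the transition state. The alkyne carbons get our remaining attention, one pairing at a time. On the alkyne side, the calculation has -0.25 e on C1 at the transition state of the substituted carbon at nitrogen path beside -0.06 e on C6. Swapping the pairing, it has -0.27 e on C1 at the transition state of the substituted carbon at carbon path beside -0.04 e on C6.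

Then we turn to the two products, where the reaction energy in electronic energy between the separate, relaxed molecules of the two sides at ωB97M-V/def2-TZVP//B3LYP-D3(BJ)/def2-SVP in the gas phase on the substituted carbon at carbon path, -50.7 kcal/mol, and that on the substituted carbon at nitrogen path, -50.9 kcal/mol, are about the same. For one further computed pair of barriers, the barrier in electronic energy above the separated molecules at B3LYP-D3(BJ)/def2-SVP in the gas phase on the substituted carbon at carbon path, 16.2 kcal/mol, and that on the substituted carbon at nitrogen path, 16.2 kcal/mol, are about the same.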